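The forecaster had the drawn structures, the list of bonds that change, and the shape of the ring at the saddle point. It had no energy, no length and no bond order from any calculation.

What do the structures say? The reactant is `C[C:1](=[CH2:8])[O:7][CH2:6]/[CH:4]=[CH:2]/C(F)(F)F` and the product is `C[C:1]([CH2:8][C@@H:2](C(F)(F)F)[CH:4]=[CH2:6])=[O:7]`. O7 joins a vinyl part, C1 with its methylene end C8, to an allyl part that runs through C6, C4 and C2. C1 also bears a methyl group, and C2 bears the trifluoromethyl group. On the way to the product C8-C2 forms and O7-C6 breaks. C1-O7 rises to a double bond and C6-C4 rises to a double bond. C8-C1 drops to a single bond and C4-C2 drops to a single bond. The reacting atoms form a ring of six atoms at the transition state, and its shape is a boat.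

How high did the forecaster set the barrier? The forecaster reasoned that a boat should cost more than a chair. It reasoned that the methyl group on C1 should make the emerging carbonyl group more stable, which would bring the barrier down somewhat. The forecaster pictured partial positive character on the allyl part and partial negative character at the oxygen end. It thought that the trifluoromethyl group on C2 would work against that polarisation and should push the barrier up. The forecaster judged that the two substituents would roughly cancel, so that the boat's penalty would decide the value.

What lengths did it have in mind? The forecaster expected the carbon-oxygen bond to be stretched already and the new carbon-carbon bond to be long still. It argued that the trifluoromethyl group and the boat should both push the two ends of the ring further apart.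

Where on the path would the saddle point lie? The forecaster thought that bond breaking and bond making would be about equally advanced, and it concluded that the transition state should be called central.

Now the geometry, beginning with the new bond. The optimised saddle point has C8-C2 measuring 2.38 Å at the transition state, against C8-C2 measuring 1.55 Å at the product end of the path. The blind forecast of 2.30 Å for C8-C2 at the transition state was 0.08 Å too short, which counts as a hit.

The ether bond comes next. It starts with O7-C6 measuring 1.41 Å at the reactant end of the path, and the calculation finds O7-C6 measuring 1.90 Å at the transition state. For this second distance, the forecast of 1.95 Å for O7-C6 was 0.05 Å too long, which counts as a hit.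

How much does the climb cost? A word on conventions is needed here: what follows is enthalpy at ωB97M-V/def2-TZVP on geometries from B3LYP-D3(BJ)/def2-SVP in the gas phase wherever nothing else is named, with each barrier counted from the minimum at the reactant end of the path. The path from the ether to the saddle point comes out as a barrier of 33.6 kcal/mol in enthalpy above the minimum at the reactant end of the path at ωB97M-V/def2-TZVP//B3LYP-D3(BJ)/def2-SVP in the gas phase. On the energy, the blind forecast of 34.0 kcal/mol for the barrier in enthalpy above the minimum at the reactant end of the path at ωB97M-V/def2-TZVP//B3LYP-D3(BJ)/def2-SVP in the gas phase was 0.4 kcal/mol too high, which counts as a hit. Across the whole step the computed result is a reaction energy in enthalpy between the minima at the two ends of the path at ωB97M-V/def2-TZVP//B3LYP-D3(BJ)/def2-SVP in the gas phase that comes to -17.9 kcal/mol.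

How far have the bonds come at the top? In the following, by bond order is meant the Wiberg bond order in the IAO basis, by charge the IAO charge, at B3LYP-D3(BJ)/def2-SVP. The saddle point shows a C8-C2 bond order of 0.30 at the transition state and an O7-C6 bond order of 0.45. Around the rest of the ring stand a C1-O7 bond order of 1.36, a C6-C4 bond order of 1.37 and a C8-C1 bond order of 1.48. As shares of the whole change, C8-C2 stands at 30% of its change in bond order, and O7-C6 stands at 54% of its change in bond order. By this measure bond breaking runs ahead of bond making, whereas the forecaster had expected the two to be about equally advanced. Over both bonds, the two forming and breaking bonds have made 42% of their change in bond order on average. As to the place of the saddle point on the path, the blind forecast that the transition state would be central holds: the transition state is central.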